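`C[Si](C)(C)C[C@@H:5]1[CH:8]=[CH:6][CH2:9][O:7][C:4]1=O`

Read off the drawing, a trimethylsilylmethyl group sits on C5, the ring carbon that also bears one hydrogen and is bonded to the carbonyl carbon C4 and to the alkene carbon C8: `C[Si](C)(C)C[C@@H:5]1[CH:8]=[CH:6][CH2:9][O:7][C:4]1=O>>C[Si](C)(C)C/[CH:5]=[CH:8]\[CH:6]=[CH2:9].O=[C:4]=[O:7]`. The step drawn here, read from left to right, is a retro-hetero-Diels-Alder loss of carbon dioxide from a 3,6-dihydro-2-pyranone to a diene. The reactant has a six-membered ring of five carbons and one oxygen, running C4, C5, C8, C6, C9, O7. C4 is the carbonyl carbon of the ring ester, with O7 as its ring oxygen; C8 and C6 carry the ring double bond; C9 is a methylene carbon between C6 and O7. C5 is the one stereocentre of the molecule. Two ring bonds break, C5-C4 and C9-O7, and the ring opens into two molecules. C4 leaves with both of its oxygens, and O7-C4 rises to a double bond, giving carbon dioxide. The four carbons C5, C8, C6 and C9 make up the open-chain diene. There C5-C8 rises to a double bond, C6-C9 rises to a double bond, and C8-C6 drops to a single bond. The trimethylsilylmethyl group on C5 and the vinyl group on C8 stand cis across C5-C8. Each barrier stands above the reactant at its lowest located minimum; every structure stays as optimised in the gas phase; a solvent model changes the energy alone; all barriers rest on electronic energies from B3LYP-D3(BJ)/def2-SVP. The barrier of this step is 41.1 kcal/mol in a conductor-like polarizable continuum model of acetonitrile, 41.7 kcal/mol in the SMD (solvation model based on density) continuum model of acetonitrile; the shift with the change of model is +0.6 kcal/mol. Looking at all 493 counted steps of this class, a median shift of +0.7 kcal/mol is found, and a span of +0.3 kcal/mol to +1.1 kcal/mol for eight of ten; this step is one of the counted; it lies within that span. With a further step of the class in view, the class's rule gives that step's barrier in the SMD model of acetonitrile as the one in the conductor-like model of acetonitrile plus 0.7 kcal/mol; the margin on that is 0.4 kcal/mol, the farthest that the span runs from its median; the margin takes up the spread of the shift: how near a continuum model comes to a real solvent is another matter; the margin of this class is larger than half of its median shift (0.4 kcal/mol against 0.7 kcal/mol): in eight of ten counted steps the barrier shifts the same way, by +0.3 kcal/mol at one end and +1.1 kcal/mol at the other. Carried out on this step, the rule gives 41.1 kcal/mol plus 0.7 kcal/mol, that is 41.8 kcal/mol, while the SMD model of acetonitrile gives 41.7 kcal/mol; the gap, 0.1 kcal/mol, lies inside the margin; without the 0.7 kcal/mol of the rule the gap is 0.6 kcal/mol.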